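`C[C:6](c1c(F)c(F)c(F)c(F)c1F)=[CH2:2].C[C:8](=[O:5])[O:3][OH:7]>>C[C@:6]1(c2c(F)c(F)c(F)c(F)c2F)[CH2:2][O:7]1.C[C:8]([OH:5])=[O:3]`

`COC(=O)C[C:6](C)=[CH2:2].C[C:8](=[O:5])[O:3][OH:7]>>COC(=O)C[C@@:6]1(C)[CH2:2][O:7]1.C[C:8]([OH:5])=[O:3]`

The two reactions shown share their class: either one, taken from left to right as drawn, is an epoxidation of an alkene by a peracid (the Prilezhaev reaction).

Both reactions have the same peracid on the left-hand side and the same acetic acid on the right-hand side, and the same bonds change in both. Beside the peracid stands a terminal alkene, with C2 as its methylene end and C6 as its substituted end. Beside the acid stands an epoxide, a three-membered ring of two carbons and one oxygen. Its ring atoms here are C2, C6 and O7. The right-hand side has the new bonds C2-O7 and C6-O7, and C2-C6 drops to a single bond. On the left-hand side O7 is the peroxide oxygen that carries H7, and both the O7-O3 bond and the O7-H7 bond are gone on the right. The former H7 is bonded to O5 in the acid, a new H7-O5 bond. C8-O5 drops to a single bond, and O3-C8 rises to a double bond. The one group that is changed is the group on C6. In the pentafluorophenyl member it is a pentafluorophenyl ring, bonded to C6 through a ring carbon. In the (methoxycarbonyl)methyl member it is a methylene carbon bonded to C6 and carrying the methyl ester. On the left-hand side this group sits on a carbon of the double bond, on the right-hand side on a carbon of the epoxide ring: in each case directly on C6, an atom whose bonds change.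

Both reaction energies are defined alike: the difference between the separate, relaxed molecules of the two sides, with the left-hand side subtracted; gas phase and electronic energy are common to the four reaction energies; structures are not part of the comparison: reactants and products are those optimised at B3LYP-D3(BJ)/def2-SVP for both levels; lower means more negative or less positive, and a lower member is named only where the two differ by more than 1.0 kcal/mol.

For the reaction energy at B3LYP/def2-SVP the calculation returns -47.7 kcal/mol for the pentafluorophenyl member and -49.7 kcal/mol for the (methoxycarbonyl)methyl member; the difference comes to 2.0 kcal/mol, and the lower value belongs to the (methoxycarbonyl)methyl member.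

The pentafluorophenyl member has a reaction energy of -47.7 kcal/mol at B3LYP-D3(BJ)/def2-SVP, the (methoxycarbonyl)methyl member one of -49.7 kcal/mol; the difference comes to 2.0 kcal/mol, and the lower value belongs to the (methoxycarbonyl)methyl member.

The (methoxycarbonyl)methyl member's reaction energy less the pentafluorophenyl member's equals the energy of an exchange on paper, in which the (methoxycarbonyl)methyl member's reaction runs forwards and the pentafluorophenyl member's backwards.

As the level changes, the pentafluorophenyl member's reaction energy shifts by 0.0 kcal/mol, the (methoxycarbonyl)methyl member's by 0.0 kcal/mol; the difference is -2.0 kcal/mol both times: unchanged to the tenth.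

Within the class (570 counted pairs from 412 reactions), the median sizes are 0.1 kcal/mol for the shift of a reaction energy and 0.1 kcal/mol for the change of a difference; in eight pairs out of ten the change stays at 0.2 kcal/mol or less; 315 pairs can be ranked at B3LYP/def2-SVP, and at B3LYP-D3(BJ)/def2-SVP the ranking is unchanged in 309, reversed in none and lost, as too close, in 6; this pair was itself counted.

If the pair is a new one of this class, take the difference at B3LYP-D3(BJ)/def2-SVP to be its value at B3LYP/def2-SVP: within 0.2 kcal/mol of that value eight times out of ten; in 309 of the 315 ranked pairs the lower member stays the same; single reaction energies are shifted no more than differences in this class: 0.1 kcal/mol against 0.1 kcal/mol in the median; the accuracy of either level is not what these counts test.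

The rule holds exactly here: the difference is the same to the tenth at both settings; the ranking is the same both times: the (methoxycarbonyl)methyl member lies lower at B3LYP/def2-SVP and at B3LYP-D3(BJ)/def2-SVP.

How often such an estimate holds was counted on some computed cases of the class; for further cases it may hold less often.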